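`C1CC1[N+:3](=[CH2:8])[O-:7].C[C:9]([N+](=O)[O-])=[CH2:1]`

The ring in which the bonds change, at the saddle point, has five atoms, C8, N3, O7, C1 and C9 going round, and they come from this reaction: `C1CC1[N+:3](=[CH2:8])[O-:7].C[C:9]([N+](=O)[O-])=[CH2:1]>>C[C@:9]1([N+](=O)[O-])[CH2:8][N:3](C2CC2)[O:7][CH2:1]1`. The step drawn here, read from left to right, is a 1,3-dipolar cycloaddition of a nitrone to an alkene.

Note to self: take the partners apart before anything else. The nitrone is `[CH2:8]=[N+:3]([O-:7])C1CC1`. C8 is its methylene end, with two hydrogens, and it is doubly bonded to N3. N3 carries the formal positive charge and O7, singly bonded to N3, carries the formal negative charge. The third group on N3 is a cyclopropyl group, attached directly to the nitrogen of the reacting unit. O7 bears nothing beyond N3.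

The alkene is `[CH2:1]=[C:9](C)[N+](=O)[O-]`. C1 is its methylene end, again with two hydrogens. C9 is the substituted end, and both of its groups stand directly on the reacting carbon: a methyl group and a nitro group. Neither the methyl group nor the nitro group changes anywhere in the drawn reaction, and the same goes for the cyclopropyl group.

Now read the connections across the arrow. C8 joins C9, and O7 joins C1. Mind the way round: the substituted alkene carbon goes to the nitrone carbon, and the alkene's methylene end goes to the oxygen. So the C8-C9 bond forms and the O7-C1 bond forms, two new bonds in the same step. C8-N3 drops to a single bond, and C9-C1 drops to a single bond. As drawn, no bond breaks.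

The product is `C[C@@:9]1([N+](=O)[O-])[CH2:1][O:7][N:3](C2CC2)[CH2:8]1`, with a five-membered ring made of O7, N3, C8, C9 and C1. In it, N3 and O7 have lost their formal charges: N3 is bonded to O7, C8 and the cyclopropyl group, and O7 links N3 to C1. C8 and C1 are now both ring methylene groups. C9 has no hydrogen: it holds the methyl group, the nitro group, C8 and C1, and it is drawn with a defined configuration. The shape of the saddle point is endo.

Counted from the complex of the two partners, the energies are electronic, at B3LYP-D3(BJ)/def2-SVP in the gas phase; how far a bond has come is measured by the share made of its change in Wiberg bond order from end to end of the path. This step's barrier is 12.0 kcal/mol and its reaction energy -21.1 kcal/mol. The saddle point in numbers: C8-C9 2.19 Å (bond order 0.36) and O7-C1 1.92 Å (bond order 0.48). There the two forming bonds have come 42% of their way on the mean; in its class, 415 steps computed alike, the median is 39% and eight of ten lie between 30% and 42%: this step lies at the upper edge of that span, within a point of its end. Up to a reaction energy of -20.9 kcal/mol, their median, these steps make up the more downhill half, with saddle points at a median of 37%; the other half at 41%: in this class the bonds have come less far at the saddle points of the more downhill steps; this step is of the more downhill half. Its class beside two others computed alike, in the order of their median reaction energies; each gives that median and the median of how far the bonds have come at the saddle points: 45 steps of the kind an addition of a singlet carbene to an alkyne (a cyclopropene forms): -66.8 kcal/mol, 26%; this step's own class, 415 steps: -20.9 kcal/mol, 39%; 284 steps of the kind a four-electron ring opening of a 1-azetine: -6.2 kcal/mol, 46%. On a next step of this step's class allow for 9 points to either side of the class's median: eight of ten or more of its steps lie within that; less far the more downhill that next step is.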